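The forecaster could see the structures, the bonds that change, the level, the medium and what was asked; it could see no number of the calculation. The reaction as drawn is `C1C[N+:5]([O-:9])=[CH:2]C1.C[C:8](C(F)(F)F)=[CH2:4]>>C[C@@:8]1(C(F)(F)F)[O:9][N:5]2CCC[C@H:2]2[CH2:4]1`. The step drawn here, read from left to right, is a 1,3-dipolar cycloaddition of a nitrone to an alkene. Partner A is `[O-:9][N+:5]1=[CH:2]CCC1`, which bears C2, N5 and O9, and partner B is `[CH2:4]=[C:8](C)C(F)(F)F`, which bears C4 and C8.

Partner A has a ring of five atoms. N5 sits in that ring, carries O9 and is double-bonded to C2. In partner B, C8 bears a methyl group and a trifluoromethyl group and is double-bonded to the methylene end C4. Two bonds form, C2-C4 and O9-C8. C2-N5 drops to a single bond, and C4-C8 drops to a single bond. The new ring of five atoms, built from C2, C4, C8, O9 and N5, is fused to the old one.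

What did the structures suggest to somebody without numbers? The forecaster reasoned that C2-C4 would be the shorter new bond because the trifluoromethyl group beside the methylene end should activate it. It reasoned that O9-C8 would stay longer because the fully substituted C8 should offer a weaker electronic drive. The forecaster argued that the electron-poor alkene should ease the barrier. It expected the two substituents on C8 to add cost. From these two effects it guessed a single value for the barrier. The forecaster judged that the transition state would be early because both new bonds should still lie above their final lengths.

Now to the calculation, and to the question of lengths. The optimised geometry has C2-C4 measuring 2.11 Å at the transition state. The forecast of 2.15 Å for C2-C4 is 0.04 Å longer than the calculated value and counts as a hit. On the oxygen side the same geometry has O9-C8 measuring 2.11 Å. The forecast of 2.40 Å for O9-C8 is 0.29 Å longer than the calculated value. The two new bonds finish with C2-C4 measuring 1.54 Å at the product end of the path and O9-C8 measuring 1.41 Å.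

Lengths leave open how much bonding is present, so the next question concerns the bonding itself. Here bond orders are Wiberg bond orders in the IAO basis and charges are IAO charges, at B3LYP-D3(BJ)/def2-SVP. The bond order of C2-C4 at the transition state, 0.44, is larger than that of O9-C8, 0.33. Among the bonds already present in the partners, the geometry has a bond order of 1.31 for C2-N5 at the transition state, a bond order of 1.46 for C4-C8 and a bond order of 1.23 for O9-N5.

How far along the path does this place the saddle point? C2-C4 stands at 43% of its change in bond order, and O9-C8 stands at 34% of its change in bond order. The two forming bonds have made 39% of their change in bond order on average, and the structure has a synchronicity of 0.87 at the transition state. The blind forecast that the transition state would be early holds: this is an early transition state.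

How many stages does the change take? Along the path the bonds change in one stage.

Which way does charge move between the partners? Partner A has given up 0.06 e of charge at the transition state, and partner B has taken up 0.06 e of charge at the transition state. The oxygen atom that attacks C8 carries -0.51 e on O9 at the reactant end of the path and -0.42 e on O9 at the transition state.

Which pair of frontier orbitals lies closer? The gap from the HOMO of partner A to the LUMO of partner B at B3LYP-D3(BJ)/def2-SVP, 5.2 eV, is smaller than the gap from the HOMO of partner B to the LUMO of partner A at B3LYP-D3(BJ)/def2-SVP, 7.4 eV.

The remaining questions concern energy. Energies are given in electronic energy at ωB97X-D/def2-TZVP//B3LYP-D3(BJ)/def2-SVP in the gas phase and a barrier is counted from the complex of the two partners, unless something else is named. The first of them is what it costs to bend the two partners into their shapes at the saddle point. The electronic distortion energy of partner A at B3LYP-D3(BJ)/def2-SVP in the gas phase, 15.1 kcal/mol, is larger than that of partner B, 11.9 kcal/mol. Set against this bill the calculation has an electronic interaction energy of -21.3 kcal/mol between the two distorted partners at the transition state at B3LYP-D3(BJ)/def2-SVP in the gas phase.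

What does the whole step deliver? The path closes with a reaction energy that comes to -26.2 kcal/mol in electronic energy between the minima at the two ends of the path at ωB97X-D/def2-TZVP//B3LYP-D3(BJ)/def2-SVP in the gas phase.

That leaves the height of the saddle point itself. On the geometries optimised at B3LYP-D3(BJ)/def2-SVP, the saddle point's and those of the minima on both sides, the barrier in electronic energy above the complex of the two partners in the gas phase comes to 12.5 kcal/mol at B3LYP-D3(BJ)/def2-SVP, 13.1 kcal/mol at M06-2X/6-31G(d), 10.2 kcal/mol at PBE0-D3(BJ)/def2-SVP, 13.5 kcal/mol at ωB97X-D/def2-SVP and 17.0 kcal/mol at ωB97X-D/def2-TZVP. The blind forecast of 15.0 kcal/mol for the barrier in electronic energy above the complex of the two partners at ωB97X-D/def2-TZVP//B3LYP-D3(BJ)/def2-SVP in the gas phase lies 2.0 kcal/mol under the calculated value and counts as a hit.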